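What sits at the reacting atoms of `CC/[CH:9]=[CH:3]/[CH:4]=[CH2:5].FC[CH:2]=[O:6]>>CC[C@@H:9]1[CH:3]=[CH:4][CH2:5][C@@H:2](CF)[O:6]1`? An ethyl group is on C9, one end of the chain C9, C3, C4, C5. The other end, C5, is a methylene end with no group on it. The aldehyde carbon C2 is double-bonded to O6 and carries a fluoromethyl group.

Which bonds have to change? C5-C2 forms and C9-O6 forms, so a six-membered ring closes in the product. C2-O6 drops to a single bond, and so do C3-C9 and C5-C4, while C4-C3 rises to a double bond. As drawn, from left to right, this step is a hetero-Diels-Alder reaction of a diene with a heterodienophile.

What could be foreseen from these structures alone? The forecaster reasoned that the fluoromethyl group would help the aldehyde accept electron density. It reasoned that the ethyl group would raise the energy of the diene. Both effects should trim the barrier only slightly. The forecaster judged a simple aldehyde without a catalyst to be a reluctant partner, and it expected the climb to remain a real one. On the energy released, the forecaster reasoned that turning two pi bonds into two sigma bonds should pay. It expected the strong carbonyl pi bond to keep that release in check.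

How high is the climb, then? Unless something else is named, barriers are counted from the separated molecules and given in electronic energy, in the gas phase, at ωB97M-V/def2-TZVP//B3LYP-D3(BJ)/def2-SVP. The path computed for this step runs through the exo saddle point, though the endo one is lower in energy. The calculation arrives at a 20.7 kcal/mol barrier above the separated molecules, in electronic energy at ωB97M-V/def2-TZVP//B3LYP-D3(BJ)/def2-SVP in the gas phase. The blind forecast of 25.0 kcal/mol for the barrier in electronic energy above the separated molecules at ωB97M-V/def2-TZVP//B3LYP-D3(BJ)/def2-SVP in the gas phase lies 4.3 kcal/mol over the calculated value.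

Does that number stay put from one method to another? Level after level on the same structures (the saddle point and the minima on both sides, from B3LYP-D3(BJ)/def2-SVP), the barrier in electronic energy above the separated molecules in the gas phase reads 15.0 kcal/mol at B3LYP-D3(BJ)/def2-SVP, 18.9 kcal/mol at B3LYP-D3(BJ)/def2-TZVP, 19.4 kcal/mol at M06-2X/6-311+G(d,p) and 20.7 kcal/mol at ωB97M-V/def2-TZVP. Set against the geometry's own level, going from B3LYP-D3(BJ)/def2-SVP to B3LYP-D3(BJ)/def2-TZVP//B3LYP-D3(BJ)/def2-SVP, in electronic energy in the gas phase, raises the barrier, counted from the separated molecules, by 3.9 kcal/mol. Likewise, going from B3LYP-D3(BJ)/def2-SVP to M06-2X/6-311+G(d,p)//B3LYP-D3(BJ)/def2-SVP, in electronic energy in the gas phase, raises the barrier, counted from the separated molecules, by 4.4 kcal/mol.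

Where does the step lead once the ring has closed? The path ends with a -28.6 kcal/mol reaction energy between the minima at the two ends of the path, in electronic energy at ωB97M-V/def2-TZVP//B3LYP-D3(BJ)/def2-SVP in the gas phase. The geometry's own level gives a -27.0 kcal/mol reaction energy between the minima at the two ends of the path, in electronic energy at B3LYP-D3(BJ)/def2-SVP in the gas phase. The calculation also has a -30.0 kcal/mol reaction energy between the separate, relaxed molecules of the two sides, in electronic energy at ωB97M-V/def2-TZVP//B3LYP-D3(BJ)/def2-SVP in the gas phase. The blind forecast of -21.0 kcal/mol for the reaction energy in electronic energy between the separate, relaxed molecules of the two sides at ωB97M-V/def2-TZVP//B3LYP-D3(BJ)/def2-SVP in the gas phase lies 9.0 kcal/mol over the calculated value.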